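Which bonds change in `COc1ccc(-c2cccc[n:3]2)cc1.[CH2:1]1[O:8][O:5]1>>COc1ccc(-c2cccc[n+:3]2[O-:8])cc1.[CH2:1]=[O:5]`, and how high is the barrier of this step?

Three bonds are drawn as changing, and all three end at O8: N3-O8 forms, O8-O5 breaks and O8-C1 breaks. As drawn, from left to right, this step is an oxidation of a pyridine at nitrogen to its N-oxide by a dioxirane.

Take the two molecules in turn. The pyridine, `COc1ccc(-c2cccc[n:3]2)cc1`, has a six-membered ring of five carbons and the nitrogen N3. N3 is drawn neutral, with two ring carbons as its neighbours and no substituent of its own. One of these two carbons carries a second six-membered ring, a benzene ring, joined through a single carbon-carbon bond. That benzene ring bears a methoxy group para to the link between the rings.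

The dioxirane, `[CH2:1]1[O:8][O:5]1`, is a three-membered ring of C1, O8 and O5. C1 is a methylene carbon bonded to both oxygens, and the two oxygens are bonded to each other. All three ring bonds are drawn single, and neither oxygen carries a formal charge. N3 and O8 stand in separate molecules at the start and share no bond.

New in the product `COc1ccc(-c2cccc[n+:3]2[O-:8])cc1` is the N3-O8 bond. N3 now has three neighbours and a formal positive charge, and O8, with N3 as its one neighbour, has a formal negative charge. The three-membered ring is gone, and C1 and O5 remain as a separate molecule, formaldehyde, `[CH2:1]=[O:5]`, in which O5-C1 rises to a double bond.

Measured from the separated molecules, the two barriers share one level, B3LYP-D3(BJ)/def2-SVP, which also gave geometries and harmonic frequencies; each gas counts as ideal, 1 atm, 298.15 K; in this class two molecules meet at the saddle point. Three terms lead from the electronic barrier to the free energy of activation: zero-point energy, thermal enthalpy, and minus the temperature times the entropy, each as a change. This step's barrier goes from 7.5 kcal/mol in electronic energy to 19.4 kcal/mol in free energy: by +11.9 kcal/mol. Two molecules become one unit at the saddle point, so free motion turns into vibration: the entropy term alone comes to +11.8 kcal/mol. The corrections of 33 counted steps of the class have a median of +11.9 kcal/mol; four fifths lie from +9.9 kcal/mol to +12.5 kcal/mol; the step told here lies inside that range. The class's lesson for a further step: electronic barrier plus 11.9 kcal/mol for the barrier in free energy; a margin of 2.0 kcal/mol covered at least four in five counted steps. For this step the sum is 19.4 kcal/mol, the computed barrier 19.4 kcal/mol: a gap of 0.0 kcal/mol, inside the margin.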